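Two paths leave the same two molecules, and the careful reader begins by asking what actually differs between them. The starting structures are the alkyne `[CH:6]#[C:7]C(C)(C)c1cccnc1` and the small sulfur compound `C[S:1][OH:2]`. In the alkyne, C6 is the terminal carbon and carries one hydrogen, while C7 is bonded to the quaternary carbon that bears two methyl groups and the pyridine ring. In the sulfur compound, S1 carries a methyl group and O2, and O2 carries H2.

One branch is drawn as `CC(C)(c1cccnc1)[C:7]#[CH:6].C[S:1][OH:2]>>CC(C)(c1cccnc1)/[CH:7]=[CH:6]/[S@@:1](C)=[O:2]`. Here S1 bonds to C6 and H2 goes over to C7: C6-S1 and C7-H2 form, and O2-H2 breaks. This is the sulfur at less substituted carbon path. The other branch is drawn as `CC(C)(c1cccnc1)[C:7]#[CH:6].C[S:1][OH:2]>>CC(C)(c1cccnc1)[C:7](=[CH2:6])[S@:1](C)=[O:2]`. Here the pairing is swapped: C7-S1 and C6-H2 form, and O2-H2 breaks again. This is the sulfur at more substituted carbon path. Both products are drawn with a double bond between C6 and C7 and with S1 doubly bonded to O2. The only difference in the drawings is which carbon takes sulfur and which takes hydrogen.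

Three things have to be known before anything can be said about this fork. Where do the atoms stand at each saddle point? How high does each saddle point lie over the common start? And what, if anything, separates the two structures?

Take the geometry of the branch that puts sulfur on C6. Its optimised saddle point has 1.46 Å for C7-H2 and 2.35 Å for C6-S1 and 1.15 Å for O2-H2 at the transition state of the sulfur at less substituted carbon path. The branch that puts sulfur on C7 has, at its own saddle point, 1.46 Å for C6-H2 and 2.37 Å for C7-S1 and 1.15 Å for O2-H2 at the transition state of the sulfur at more substituted carbon path.

Distances place the atoms, but they carry no energy. The height of each saddle point is the next thing to establish, and for that question, unless the sentence names something else, read every energy as electronic energy at ωB97M-V/def2-TZVP on geometries from B3LYP-D3(BJ)/def2-SVP in the gas phase and every barrier as measured from the separated molecules. Across the fork, from the sulfur at more substituted carbon path to the sulfur at less substituted carbon path the barrier in electronic energy above the separated molecules at ωB97M-V/def2-TZVP//B3LYP-D3(BJ)/def2-SVP in the gas phase goes up by 4.6 kcal/mol, from 9.9 kcal/mol to 14.5 kcal/mol. For the fork as a whole, the sulfur at more substituted carbon path is favoured over the sulfur at less substituted carbon path, of the paths computed.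

Does anything else come with that gap? Now the products, which share one formula. The reaction energy in electronic energy between the separate, relaxed molecules of the two sides at ωB97M-V/def2-TZVP//B3LYP-D3(BJ)/def2-SVP in the gas phase on the sulfur at more substituted carbon path, -29.7 kcal/mol, is higher than that on the sulfur at less substituted carbon path, -31.7 kcal/mol.

Then the saddle points themselves: does the progress of their bonds differ? Any talk of progress rests on bond orders, and the bond orders are of Wiberg's kind, in the IAO basis, at B3LYP-D3(BJ)/def2-SVP. Read that way, the two paths are about the same in the O2-H2 distance, the mean share of their change in bond order that the three forming and breaking bonds have made and the synchronicity, all at the transition state.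

One finer question remains for each branch: how does the departure of the hydrogen from O2 stand against its arrival at carbon? For the branch with sulfur on C7, at the transition state of the sulfur at more substituted carbon path, O2-H2 and C6-H2 are about equally far along. The other branch gets the same question, and here at the transition state of the sulfur at less substituted carbon path, O2-H2 and C7-H2 are about equally far along.

A sceptic has one check left. What does the level behind the geometries give for these same two saddle points? In the calculation, the barrier in electronic energy above the separated molecules at B3LYP-D3(BJ)/def2-SVP in the gas phase on the sulfur at more substituted carbon path, 3.7 kcal/mol, is lower than that on the sulfur at less substituted carbon path, 8.6 kcal/mol.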